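`COC(=O)OC[C:7]1([F:2])[N:6]=[N:9]1`

The reacting carbon C7 bears a fluorine, F2, and a methylene carbon, and that methylene carbon is bonded to an oxygen of a methyl carbonate group. The two hydrogens nearest to C7 stand on the methylene carbon, and two atoms, the methylene carbon and that oxygen, separate C7 from the carbonyl carbon of the carbonate. C7 is also the carbon of a three-membered ring closed by N6 and N9, which share a double bond. Formal charges appear on none of these atoms. The reaction as drawn is `COC(=O)OC[C:7]1([F:2])[N:6]=[N:9]1>>COC(=O)OC[C:7][F:2].[N:6]#[N:9]`. The step drawn here, read from left to right, is a loss of dinitrogen from a diazirine to a carbene. Two bonds break, C7-N6 and C7-N9, and these are the two ring bonds that tie the nitrogen atoms to C7. In the same step N6-N9 rises to a triple bond, which gives `N#N` as a separate molecule. The ring is gone in the other product, `COC(=O)OC[C:7][F:2]`, where C7 now bears two substituents, F2 and the methylene carbon. Both barriers count from the reactant at its lowest located minimum, at B3LYP-D3(BJ)/def2-SVP in the gas phase, with geometries and harmonic frequencies of that level; in this class one molecule passes through the saddle point. Zero-point energy is what a molecule's vibrations keep at absolute zero; a barrier takes in its change from starting point to saddle point. This step's barrier is 33.9 kcal/mol in electronic energy and 31.6 kcal/mol with zero-point energy: a correction of -2.3 kcal/mol. The class is counted over 106 steps: their median correction is -2.2 kcal/mol, and four in five of them fall between -2.4 kcal/mol and -1.7 kcal/mol; the step told here lies inside that range. For a further step of the class: its electronic barrier less 2.2 kcal/mol, margin 0.5 kcal/mol: enough in at least four of five counted steps. Checked on this step itself: 31.7 kcal/mol from the rule, 31.6 kcal/mol from the calculation, a distance of 0.1 kcal/mol, inside the margin.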